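In `C/[N:2]=[N+:4](\C)[N-:6]C(=O)C(F)(F)F` three nitrogens stand in a chain. N2 at one end bears a methyl group and is double-bonded to the central N4, which bears a second methyl group and the formal positive charge. N6 at the other end bears the formal negative charge and a trifluoroacetyl group. In `CCOC(=O)[C:1]#[CH:7]` a triple bond joins C1, which bears the ethyl ester group, to C7, which bears a hydrogen. Both molecules have two unlike ends, and the drawing pairs N2 with C1 and N6 with C7. The reaction as drawn is `C/[N:2]=[N+:4](\C)[N-:6]C(=O)C(F)(F)F.CCOC(=O)[C:1]#[CH:7]>>CCOC(=O)[C:1]1=[CH:7][N:6](C(=O)C(F)(F)F)[N:4](C)[N:2]1C`. As drawn, from left to right, this step is a 1,3-dipolar cycloaddition of an azimine to an alkyne.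

On the right stands a five-membered ring with no formal charges. Going round it, the ring runs from C1 to C7, N6, N4, N2 and back to C1. The nitrogen chain supplies three of its atoms and the former triple bond supplies two. C1 keeps the ester group and now neighbours N2 with its methyl group; C7 keeps its hydrogen and neighbours N6 with its trifluoroacetyl group. Two bonds form, N2-C1 and N6-C7. N2-N4 drops to a single bond. C1-C7, a triple bond on the left, stands as a double bond on the right. The methyl groups, the ester group and the trifluoroacetyl group stay on the atoms that bear them on the left.

Three things are open. Where along the path does the transition state lie? How high is the barrier? Do N2-C1 and N6-C7 change together or one after the other?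

What follows is electronic energy at B3LYP-D3(BJ)/def2-SVP in the gas phase wherever nothing else is named, with each barrier counted from the complex of the two partners. By bond order is meant the Wiberg bond order in the IAO basis. The atoms to look at along the path are the two pairs that have to become bonded, N2 with C1 and N6 with C7. 3% into the stretch of the path in which the bonds change, the electronic energy at B3LYP-D3(BJ)/def2-SVP in the gas phase stands at 7.8 kcal/mol above the complex of the two partners; N2-C1 is 2.68 Å long (bond order 0.05), N6-C7 is 2.48 Å long (0.08).

The next place to look at is the saddle point of the profile. Where does the transition state lie? The transition state lies at 38% of the stretch of the path in which the bonds change. Judged by how far the bond changes have come, the transition state is early. How high is the saddle point? The calculation finds a barrier in electronic energy above the complex of the two partners at B3LYP-D3(BJ)/def2-SVP in the gas phase that comes to 15.0 kcal/mol. Beside this stands a barrier in electronic energy above the complex of the two partners at ωB97M-V/def2-TZVP//B3LYP-D3(BJ)/def2-SVP in the gas phase that comes to 17.2 kcal/mol.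

Now the question of the sequence of the two new bonds. Along the path the bonds change in one stage. N2-C1 is half changed at 59% of the stretch of the path in which the bonds change, and N6-C7 is half changed at 45% of that stretch.

The next place to look at is the other end of the stretch, with the same two pairs of atoms in view. 99% into the stretch of the path in which the bonds change, the electronic energy at B3LYP-D3(BJ)/def2-SVP in the gas phase stands at 31.2 kcal/mol below the complex of the two partners; N2-C1 is 1.42 Å long (bond order 1.08), N6-C7 is 1.47 Å long (0.96). At 99% of that stretch the path is not yet at its end: the energy there lies 19.0 kcal/mol above the minimum at the product end of the path. The calculation gives a -50.2 kcal/mol reaction energy in electronic energy between the minima at the two ends of the path at B3LYP-D3(BJ)/def2-SVP in the gas phase.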